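What happens to the bonds in this step, and how high is its barrier: `c12c(n[c:4](C(N(C[C@@H]3CN(CCC3)C3Cc4ccccc4C3)CCN(C)C)=O)[cH:9][c:8]1[O:1][C:6](C)([CH:2]=[CH2:5])C)c(O)ccc2>>[C@H:9]1([CH2:5][CH:2]=[C:6](C)C)[C:4](C(=O)N(C[C@H]2CCCN(C3Cc4ccccc4C3)C2)CCN(C)C)=Nc2c([C:8]1=[O:1])cccc2O`?

Begin with the bonds. C5-C9 has to form and C6-O1 has to break. Now look at what sits on those atoms. In the reactant, O1 links ring carbon C8 to C6. C6 carries two methyl groups and is bonded to C2, and C2 and C5 are the two alkene carbons, with C5 as the methylene end. C9 bears one hydrogen and stands between C8 and C4. C4 carries the amide carbonyl and is bonded to the ring nitrogen.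

What happens here is a Claisen rearrangement of an allyl aryl ether.

The product needs several further changes. O1-C8 rises to a double bond, and C8-C9 and C9-C4 each drop to a single bond. In the open chain, C2-C6 rises to a double bond and C5-C2 falls to a single bond.

How long are the two drawn bonds at the saddle point? For comparison, the optimised structures have a C6-O1 length of 1.45 Å at the reactant end of the path and C5-C9 measuring 1.57 Å at the path's end. The saddle point shows C5-C9 at 2.26 Å and C6-O1 at 2.13 Å in the transition state.

What about the bonds that change their order? Bond orders are Wiberg values, taken from GFN2-xTB. The two drawn bonds stand at C5-C9 with a bond order of 0.28 in the transition structure and C6-O1 with a bond order of 0.25. On the ring side come C8-C9 with a bond order of 1.24, C9-C4 with a bond order of 1.22 and O1-C8 with a bond order of 1.46. In the open chain come C2-C6 with a bond order of 1.38 and C5-C2 with a bond order of 1.54.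

Now your second question: how high is it? Behind the coordinates and energies stands OrbMol v2, which is a neural network potential. Throughout, numbers mean gas-phase electronic energy, measured from the minimum on the reactant side, if nothing else is said. The climb comes out as a 28.9 kcal/mol barrier. A single starting conformer stands behind the barrier.

And where does the step finish? The calculation closes it with a reaction energy that comes to 0.1 kcal/mol between the two end minima. The potential mimics ωB97M-V in def2-TZVPD. One shift fitted to DFT on similar steps lowered the energy of the saddle point by three tenths of a kcal/mol.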